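Start with the bonds, because you can read them straight off the labelled reaction `N[C:2](O)=[N+:3]=[CH-:6].C[CH2:7]C>>C[CH:7](C)/[CH:6]=[N:3]\[CH:2](N)O`. C7-C6 forms, C2-H7 forms, and C7-H7 breaks. You see what that means for the two molecules. The propane `C[CH2:7]C` gives up the hydrogen H7 from its middle carbon C7. The partner `[CH-:6]=[N+:3]=[C:2](N)O` takes the two fragments at two different atoms: C6, drawn with the negative charge, receives the carbon C7, and C2, which bears the amino and the hydroxy group, receives H7. Between C6 and C2 stands N3, drawn with the positive charge. What comes out? The single molecule `CC(C)/C=N\C(N)O`, with no formal charge drawn on any atom.

Where was the saddle point located? Its geometry, and the minima on both sides of it, were optimised at B3LYP-D3(BJ)/def2-SVP in the gas phase. Every other level here is a single point on those structures. Now you need an energy, and for that a convention: barriers are counted from the separated molecules; unless something else is named they are given in electronic energy, in the gas phase, at B3LYP-D3(BJ)/def2-SVP.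

Two questions are open. What does the dispersion term do to this barrier? And what does going to the other level do to it?

Take the dispersion term to begin with: at B3LYP-D3(BJ)/def2-SVP, in electronic energy, the D3(BJ) dispersion term lowers the barrier, counted from the separated molecules, by 6.1 kcal/mol. Then go on to the next level, where the calculation finds that, set against B3LYP-D3(BJ)/def2-SVP, ωB97M-V/def2-TZVP//B3LYP-D3(BJ)/def2-SVP raises the barrier, counted from the separated molecules, by 5.5 kcal/mol, both in electronic energy in the gas phase.

How high, then, is the barrier itself at each level? With the shifts in hand you can take in all three values side by side: the barrier in electronic energy above the separated molecules in the gas phase, always with the saddle point and the minima on both sides as optimised at B3LYP-D3(BJ)/def2-SVP, comes to 37.1 kcal/mol at B3LYP-D3(BJ)/def2-SVP, 43.2 kcal/mol at B3LYP/def2-SVP and 42.6 kcal/mol at ωB97M-V/def2-TZVP.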